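`CCC[C:3]#[N+:4][S-:5].c1ccc([C:6]#[CH:8])nc1`

A propyl group sits on C3 and a pyridyl group on C6 in the reaction `CCC[C:3]#[N+:4][S-:5].c1ccc([C:6]#[CH:8])nc1>>CCC[c:3]1[n:4][s:5][cH:8][c:6]1-c1ccccn1`. Two partners stand on the left of the arrow. In one of them, a propyl chain ends at C3, and C3 carries a triple bond to N4, which bears a formal positive charge and is bonded to S5, which bears a formal negative charge: this partner is a nitrile sulfide, and its reacting part is the three-atom chain C3, N4, S5. The other partner is an alkyne, with C6 and C8 joined by a triple bond. C6 is attached to the pyridyl group at the ring carbon next to the ring nitrogen, and C8 is the terminal carbon with one hydrogen. The pyridyl group stands unchanged on the right of the arrow. The product as drawn is an isothiazole, a five-membered ring with sulfur and nitrogen bonded to each other and no formal charges. Walking round that ring gives C3, N4, S5, C8, C6 and back to C3.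

Setting the ends of the chain against the ends of the alkyne shows which bonds are new. C3 is bonded to C6 on the right, so C3-C6 forms, and S5 is bonded to C8 on the right, so S5-C8 forms. The nitrogen-sulfur bond is present on both sides of the arrow. C3-N4 and C6-C8 are triple bonds on the left and ring bonds on the right. The substituents mark the orientation: C3 with its propyl group and C6 with its pyridyl group are neighbours in the ring, and C8 with its hydrogen is the neighbour of sulfur. The question left is how high the barrier of this step stands.

No structure was relaxed in a solvent: each number there rests on single points at the gas-phase geometries and is set against the gas phase; energies are electronic, at B3LYP-D3(BJ)/def2-SVP, the barrier counted from the complex of the two partners; 0.5 kcal/mol or less counts as about the same. The calculation gives this step a barrier of 14.8 kcal/mol in the gas phase. With the conductor-like model, acetonitrile raises the barrier by 0.7 kcal/mol; toluene raises it by 0.3 kcal/mol: the second counts as about the same as in the gas phase. With SMD, acetonitrile raises the barrier by 1.0 kcal/mol; toluene raises it by 1.3 kcal/mol. The two continuum models part most for toluene: SMD gives a barrier 1.0 kcal/mol higher than the conductor-like model. The charges are IAO charges. The labelled atoms as drawn are C3, N4 and S5 of the nitrile sulfide and C6 and C8 of the alkyne; at them C3-C6 and S5-C8 form, and C3-N4 and C6-C8 become ring bonds. The labelled atoms bear about as much charge, whatever its sign, at the transition state as at the reactant end of the path. Of every 100 steps computed alike whose labelled atoms bear about as much charge, signs aside, at the transition state, acetonitrile in the conductor-like model lowers the barrier in 51, leaves it about the same in 33 and raises it in 16: this step is one of the 16 with the higher barrier; in SMD acetonitrile raises this step's barrier.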